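I start at the reactant end, with both partners whole and no new bond drawn. Here is the reaction as drawn, with labels on the atoms that react: `C/[N+:1]([O-:7])=[CH:8]/C1CC1.N#C/[CH:4]=[CH:9]\C#N>>C[N:1]1[O:7][C@H:9](C#N)[C@H:4](C#N)[C@@H:8]1C1CC1`. As drawn, from left to right, this step is a 1,3-dipolar cycloaddition of a nitrone to an alkene.

I read the left partner now. N1 carries a methyl group, O7 and a double bond to C8. N1 bears the formal positive charge and O7 the formal negative charge. C8 carries one hydrogen and a cyclopropyl group. That is the first molecule. The other partner is a short chain. C4 and C9 are joined by a double bond, and each of them holds one hydrogen and one cyano group. The two cyano groups stand on the same side of that double bond as drawn.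

Now the right side of the arrow. The product as drawn holds a five-membered ring. Its ring atoms run N1, O7, C9, C4, C8 and back to N1. So I commit to the bond list. C8-C4 forms. O7-C9 forms. That makes two new bonds, and each of them joins one partner to the other. C8-N1 drops to a single bond. C4-C9 drops to a single bond. The methyl group stays on N1, the cyclopropyl group on C8, and a cyano group on each of C4 and C9.

That is all the structures give me, and the rest needs numbers. From here on, unless the sentence names something else, read every energy as electronic energy at B3LYP-D3(BJ)/def2-SVP in the gas phase and every barrier as measured from the complex of the two partners. The path computed for this step runs through the exo saddle point, though the endo one is lower in energy. For the bonds, bond orders are Wiberg bond orders in the IAO basis.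

I watch C8-C4 and O7-C9 on the way. 51% of the way along the stretch of the path in which the bonds change, the electronic energy at B3LYP-D3(BJ)/def2-SVP in the gas phase lies 15.2 kcal/mol above the complex of the two partners; C8-C4 measures 2.21 Å (bond order 0.35), O7-C9 measures 2.02 Å (0.37).

Where does the transition state of this step lie? The transition state lies at 57% of the stretch of the path in which the bonds change. How high is it? The calculation finds a barrier that comes to 15.7 kcal/mol in electronic energy above the complex of the two partners at B3LYP-D3(BJ)/def2-SVP in the gas phase. Beside it stands a barrier that comes to 16.7 kcal/mol in electronic energy above the complex of the two partners at ωB97M-V/def2-TZVP//B3LYP-D3(BJ)/def2-SVP in the gas phase.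

How far have C8-C4 and O7-C9 come there? At the transition state the two forming bonds stand, on average, at 45% of their change in bond order; under 40% counts as early and over 60% as late, so it is central; the per cent of the stretch measures something else, the place on the way. Along the path the bonds change in one stage.

Still on C8-C4 and O7-C9, I move on along the path. 97% of the way along the stretch of the path in which the bonds change, the electronic energy at B3LYP-D3(BJ)/def2-SVP in the gas phase lies 3.6 kcal/mol below the complex of the two partners; C8-C4 measures 1.66 Å (bond order 0.87), O7-C9 measures 1.55 Å (0.87). The path goes on beyond the point at 97% of that stretch: the energy there is still 5.1 kcal/mol above the minimum at the product end of the path. The calculation assigns the step a -8.7 kcal/mol reaction energy in electronic energy between the minima at the two ends of the path at B3LYP-D3(BJ)/def2-SVP in the gas phase. This step's reaction energy is better taken from ωB97M-V/def2-TZVP, which on the same geometries gives -17.9 kcal/mol.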